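`CC(=O)[C:2]#[N+:1][O-:3].COC(=O)[CH:8]=[CH2:5]`

Two bonds have to be made. C2-C8 forms, and O3-C5 forms. I read that off `CC(=O)[C:2]#[N+:1][O-:3].COC(=O)[CH:8]=[CH2:5]>>COC(=O)[C@H:8]1[C:2](C(C)=O)=[N:1][O:3][CH2:5]1`. No bond is marked as broken. C2-N1 is drawn triple in `CC(=O)[C:2]#[N+:1][O-:3]` and double in the product. C8-C5 is the double bond of `[CH2:5]=[CH:8]C(=O)OC`, and it drops to a single bond. The reacting atoms C2, N1, O3, C5 and C8 make a ring of five atoms at the transition state. The acetyl group stays on C2. The ester group stays on C8.

Now the questions. How high is the saddle point? Which kind of energy do I mean when I say that? And from where do I count?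

I fix a convention before any number: what follows is electronic energy at ωB97M-V/def2-TZVP on geometries from B3LYP-D3(BJ)/def2-SVP in the gas phase wherever nothing else is named, with each barrier counted from the separated molecules. On that footing the calculation finds a barrier of 9.8 kcal/mol in electronic energy above the separated molecules at ωB97M-V/def2-TZVP//B3LYP-D3(BJ)/def2-SVP in the gas phase.

That is the bare electronic number. Next comes zero-point energy. It is the vibrational energy that a molecule keeps even in its lowest vibrational state. With it included I get a barrier of 10.6 kcal/mol in electronic energy with zero-point energy above the separated molecules at ωB97M-V/def2-TZVP//B3LYP-D3(BJ)/def2-SVP in the gas phase. I move on to enthalpy. The computed value is a barrier of 10.2 kcal/mol in enthalpy above the separated molecules at ωB97M-V/def2-TZVP//B3LYP-D3(BJ)/def2-SVP in the gas phase.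

Now free energy. Here the saddle point stands at a barrier of 23.3 kcal/mol in free energy (harmonic, 1 atm) above the separated molecules at ωB97M-V/def2-TZVP//B3LYP-D3(BJ)/def2-SVP in the gas phase. How large is this step on the geometry level itself? There, going from electronic energy to free energy (harmonic, 1 atm) at B3LYP-D3(BJ)/def2-SVP in the gas phase raises the barrier, counted from the separated molecules, by 13.5 kcal/mol. I change the treatment of the low modes. That yields a barrier of 24.1 kcal/mol in free energy (low modes after Grimme, 1 atm) above the separated molecules at ωB97M-V/def2-TZVP//B3LYP-D3(BJ)/def2-SVP in the gas phase. I go back to the harmonic treatment and change the standard state. The result is a barrier of 21.4 kcal/mol in free energy (harmonic, 1 M) above the separated molecules at ωB97M-V/def2-TZVP//B3LYP-D3(BJ)/def2-SVP in the gas phase.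

One saddle point, several numbers so far. Each is tied to its kind of energy.

The other question is the starting point of the count. The two partners can form a complex ahead of the saddle point. Counting from there, I have a barrier of 17.4 kcal/mol in electronic energy above the complex of the two partners at ωB97M-V/def2-TZVP//B3LYP-D3(BJ)/def2-SVP in the gas phase. In free energy from that same zero the optimised structures give a barrier of 19.3 kcal/mol in free energy (harmonic, 1 M) above the complex of the two partners at ωB97M-V/def2-TZVP//B3LYP-D3(BJ)/def2-SVP in the gas phase. How far apart do the two zeros lie on the geometry level? The answer: counted from the complex of the two partners the barrier in electronic energy at B3LYP-D3(BJ)/def2-SVP in the gas phase is 9.8 kcal/mol higher than counted from the separated molecules. Keep basis-set superposition in mind: with a double-zeta basis, partners that sit close use each other's basis functions, so the complex and the saddle point both come out a few kcal/mol too low relative to the separated molecules.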